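Two bonds have to be made in `CC(=O)[C:1]#[N+:9][O-:3].CN(C)C(=O)[C:7]#[N:4]>>CC(=O)[c:1]1[n:9][o:3][c:7](C(=O)N(C)C)[n:4]1`: C1-N4, carbon to nitrogen, and O3-C7, oxygen to carbon. The step drawn here, read from left to right, is a 1,3-dipolar cycloaddition of a nitrile oxide to a cyano group.

The nitrile oxide `CC(=O)[C:1]#[N+:9][O-:3]` has an acetyl group on C1, whose carbonyl carbon is bonded directly to C1. C1 is joined by a triple bond to N9, which bears a formal positive charge and is bonded to O3, which bears a formal negative charge. In the cyano compound `CN(C)C(=O)[C:7]#[N:4]`, a triple bond joins C7 to N4, and C7 is bonded to the carbonyl carbon of a dimethylamide group. At the saddle point the reacting atoms form a ring of five atoms. The product `CC(=O)[c:1]1[n:9][o:3][c:7](C(=O)N(C)C)[n:4]1` has a five-membered ring made up of C1, N9, O3, C7 and N4, in that sequence, and it bears no formal charge. The triple bonds C1-N9 and N4-C7 of the two reactants are ring bonds in this product.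

The barriers told here are electronic energies, all at B3LYP-D3(BJ)/def2-SVP; a solvent model enters by single points alone, on the geometries optimised in the gas phase; each barrier stands above the separated molecules. This step has a barrier of 6.8 kcal/mol in the gas phase and one of 10.3 kcal/mol in a conductor-like polarizable continuum model of acetonitrile; the shift with the change of medium is +3.5 kcal/mol. With 66 steps of this class counted, the shift of the barrier has +3.7 kcal/mol as its median and +2.7 kcal/mol to +5.1 kcal/mol as the span of eight in ten; this step is one of the counted; it lies within that span. When a further step of the class is taken up, to get the barrier in the conductor-like model of acetonitrile, add 3.7 kcal/mol to the one in the gas phase, the margin being 1.4 kcal/mol, the farthest that the span runs from its median; that margin is on the change of medium alone. This step's barrier by the rule is 6.8 kcal/mol plus 3.7 kcal/mol, which is 10.5 kcal/mol; the barrier computed in the conductor-like model of acetonitrile is 10.3 kcal/mol, and that leaves 0.2 kcal/mol, inside the margin; the barrier in the gas phase, left as it is, lies 3.5 kcal/mol from the value computed in the conductor-like model of acetonitrile.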